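The carbamoyl member is `CC(C)/[CH:8]=[S+:9]/[O-:3].NC(=O)[CH:1]=[CH2:5]>>CC(C)[C@H:8]1[S:9][O:3][C@H:1](C(N)=O)[CH2:5]1`, and the formyl member is `CC(C)/[CH:8]=[S+:9]/[O-:3].O=C[CH:1]=[CH2:5]>>CC(C)[C@H:8]1[S:9][O:3][C@H:1](C=O)[CH2:5]1`.

The two reactions shown share their class: either one, taken from left to right as drawn, is a 1,3-dipolar cycloaddition of a sulfine (a thiocarbonyl oxide) to an alkene.

Both reactions have the same sulfine on the left-hand side: C8 carries an isopropyl group and a hydrogen and is doubly bonded to S9, S9 bears a formal positive charge, and O3, singly bonded to S9, bears a formal negative charge. The second molecule on the left-hand side of each reaction is an alkene with its double bond between C1 and C5; C5 is the methylene end, and C1 carries one hydrogen and the varied group. On the right-hand side of each reaction stands one molecule, a ring of five atoms running through C8, S9, O3, C1 and C5. Two new bonds stand there: C8-C5 forms, joining the sulfine's carbon to the methylene end, and O3-C1 forms, joining the sulfine's oxygen to the other alkene carbon. C8-S9 drops to a single bond, C5-C1 drops to a single bond, and the formal charges on S9 and O3 are gone. The one group that is changed sits on C1: a carbamoyl group in the carbamoyl member, a formyl group in the formyl member. On the left-hand side it stands directly on an alkene carbon whose bonds change; on the right-hand side it stands on that same C1, now a ring carbon bonded to O3 and C5.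

The structures of reactants and products were optimised once, in the gas phase, and both media use them; right-hand side less left-hand side, taken between the separate, relaxed molecules of the two sides: that is either member's reaction energy; reaction energies are ranked with their signs, the more negative being the lower, and not ranked at 1.0 kcal/mol or less apart; the level B3LYP-D3(BJ)/def2-SVP and electronic energy are common to the four reaction energies.

The reaction energies in the gas phase are -48.5 kcal/mol (the carbamoyl member) and -43.5 kcal/mol (the formyl member); the difference comes to 5.0 kcal/mol, and the lower value belongs to the carbamoyl member.

The carbamoyl member's reaction energy in a conductor-like polarizable continuum model of acetonitrile amounts to -42.8 kcal/mol, the formyl member's to -39.0 kcal/mol; the two differ by 3.8 kcal/mol, with the carbamoyl member the lower.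

Run the formyl member's reaction forwards and the carbamoyl member's backwards, on paper: the energy of that exchange is the formyl member's reaction energy less the carbamoyl member's.

Between the gas phase and the conductor-like model of acetonitrile the shifts in reaction energy are +5.7 kcal/mol for the carbamoyl member, +4.5 kcal/mol for the formyl member; the difference was +5.0 kcal/mol and becomes +3.8 kcal/mol: a change of 1.2 kcal/mol.

For this class the count runs over 480 pairs, which draw on 376 reactions: 0.6 kcal/mol is the median size of a difference's change, 3.4 kcal/mol that of a reaction energy's shift; in eight pairs out of ten the change is 1.1 kcal/mol or less; a lower member is named in the gas phase in 374 pairs; in the conductor-like model of acetonitrile that member stays lower in 338, gives way in none, and the call is too close in 36; that count includes this pair.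

If the pair is a new one of this class, take the difference as it stands in the gas phase and use that value in the conductor-like model of acetonitrile: eight pairs out of ten stay within 1.1 kcal/mol; the lower member stays the lower in 338 of 374 pairs that can be ranked; the 0.6 kcal/mol of a difference compares with 3.4 kcal/mol for a reaction energy on its own: at least double; the accuracy of the continuum model is not what these counts test.

The rule, applied to this pair, misses by 1.2 kcal/mol, outside the 1.1 kcal/mol allowed; and the carbamoyl member keeps the lower reaction energy from the gas phase to the conductor-like model of acetonitrile.

How often such an estimate holds was counted on some computed cases of the class; for further cases it may hold less often.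

Oxidised sulfur needs a larger basis than def2-SVP. On the same geometries the more reliable ωB97M-V/def2-TZVP gives gas-phase reaction energies of -38.9 kcal/mol for the carbamoyl member and -34.8 kcal/mol for the formyl member.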